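`COc1cccc([C@H:1]2[CH:6]=[CH:5][CH2:8][N:7]=[N:3]2)c1>>COc1cccc(/[CH:1]=[CH:6]\[CH:5]=[CH2:8])c1.[N:7]#[N:3]`

`c1cc([C@@H:1]2[CH:6]=[CH:5][CH2:8][N:7]=[N:3]2)co1>>c1cc(/[CH:1]=[CH:6]\[CH:5]=[CH2:8])co1.[N:3]#[N:7]`

The two reactions shown share their class: either one, taken from left to right as drawn, is a retro-Diels-Alder loss of dinitrogen from a 3,6-dihydropyridazine to a diene.

The 3-methoxyphenyl member and the 3-furyl member differ in one thing, the group on C1. In the 3-methoxyphenyl member that group is a benzene ring, joined through the ring carbon meta to its methoxy group; in the 3-furyl member it is a furan ring, joined through a carbon that has no bond to the ring oxygen. On the left-hand side of each reaction stands one molecule, a six-membered ring of four carbons and two nitrogens. In ring order its atoms are C1, C6, C5, C8, N7 and N3, with double bonds at C6-C5 and N7-N3. On the right-hand side stand two molecules: an open-chain diene and dinitrogen. In both members, C1-N3 breaks and C8-N7 breaks. C1-C6 rises to a double bond and C5-C8 rises to a double bond, while C6-C5 drops to a single bond and N7-N3 rises to a triple bond. The changed group sits directly on C1, an atom whose bonds change: in the ring on the left, C1 links it to C6 and N3; on the right, C1 holds it at one end of the diene, with C8 as the methylene end. The methoxy group and the furan oxygen lie further off.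

Both reaction energies are defined alike: the difference between the separate, relaxed molecules of the two sides, with the left-hand side subtracted; which member has the lower, that is the more negative, reaction energy is said only for differences above 1.0 kcal/mol; only the medium changes; the reaction energies stay electronic and at B3LYP-D3(BJ)/def2-SVP; the four numbers rest on the structures optimised in the gas phase.

The reaction energies in the gas phase are -34.7 kcal/mol (the 3-methoxyphenyl member) and -36.5 kcal/mol (the 3-furyl member): a difference of 1.8 kcal/mol, and the 3-furyl member lies lower.

In a conductor-like polarizable continuum model of toluene, -33.3 kcal/mol is computed as the reaction energy of the 3-methoxyphenyl member, -35.1 kcal/mol as that of the 3-furyl member: a difference of 1.8 kcal/mol, and the 3-furyl member lies lower.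

The 3-furyl member's reaction energy less the 3-methoxyphenyl member's equals the energy of an exchange on paper, in which the 3-furyl member's reaction runs forwards and the 3-methoxyphenyl member's backwards.

The 3-methoxyphenyl member's reaction energy shifts by +1.4 kcal/mol between the gas phase and the conductor-like model of toluene; the 3-furyl member's shifts by +1.4 kcal/mol: the difference stays at -1.8 kcal/mol, the same to the tenth.

From 253 reactions of this class 315 pairs were formed and counted: the median shift of a reaction energy is 1.7 kcal/mol in size, the median change of a difference 0.2 kcal/mol; eight in ten differences change by 0.4 kcal/mol or less; of 240 pairs with a lower member in the gas phase, that member is still the lower in the conductor-like model of toluene in 233, the other one in none, and the call is too close in 7; this pair is part of that count.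

For one more pair from the class, the difference in the conductor-like model of toluene can be put equal to the one in the gas phase, a rule that is off by 0.4 kcal/mol or less eight times out of ten; in 233 of the 240 ranked pairs the lower member stays the same; the 0.2 kcal/mol of a difference compares with 1.7 kcal/mol for a reaction energy on its own: at least double; the counts compare one setting with the other and give no verdict on the continuum model.

In this pair the difference is the same to the tenth at both settings, within the rule's 0.4 kcal/mol; in the gas phase as in the conductor-like model of toluene, the lower reaction energy belongs to the 3-furyl member.

How often such an estimate holds was counted on some computed cases of the class; for further cases it may hold less often.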